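`C/[C:3](C1OCCO1)=[S+:4]\[O-:8].O=C[CH:9]=[CH2:6]>>C[C@@:3]1(C2OCCO2)[S:4][O:8][CH2:6][C@H:9]1C=O`

`C/[C:3](C1OCCO1)=[S+:4]\[O-:8].C[CH:9]=[CH2:6]>>C[C@@:3]1(C2OCCO2)[S:4][O:8][CH2:6][C@H:9]1C`

As drawn, from left to right, either reaction is a 1,3-dipolar cycloaddition of a sulfine (a thiocarbonyl oxide) to an alkene.

Both reactions start from the same sulfine. Its carbon C3 carries a methyl group and a dioxolane ring, attached through the ring carbon that lies between the two ring oxygens. C3 is drawn doubly bonded to S4, which bears the positive formal charge, and O8, singly bonded to S4, bears the negative one. The alkene partner is propenal in the formyl member and propene in the methyl member; in each, C9 is doubly bonded to the terminal methylene carbon C6. In both members two bonds form, C3-C9 and O8-C6, and none of the drawn bonds breaks. C3-S4 drops to a single bond, and C9-C6 drops to a single bond. The one group that is changed stands directly on C9, an atom that gains a bond: a formyl group in the formyl member, a methyl group in the methyl member. Each product is a neutral oxathiolane, a ring of five atoms running C3, S4, O8, C6, C9. In it, C3 keeps its methyl group and dioxolane ring, and C6 is a methylene carbon. C3 and C9 are stereocentres as drawn.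

Two barriers that lie 1.0 kcal/mol or less apart count as too close to call; all barriers here are electronic energies from one level, B3LYP-D3(BJ)/def2-SVP; for either member a barrier is the height above the separated molecules; the energies in both media rest on the geometries optimised in the gas phase. The members are compared by their exo transition states, and the endo ones are left out. The formyl member comes to a barrier of 8.8 kcal/mol in the gas phase, the methyl member to one of 16.1 kcal/mol, a gap of 7.3 kcal/mol with the formyl member as the lower. In a conductor-like polarizable continuum model of acetonitrile the barrier is 11.7 kcal/mol for the formyl member and 17.9 kcal/mol for the methyl member: the formyl member has the lower barrier, by 6.2 kcal/mol. With the change of medium the formyl member's barrier moves by +2.9 kcal/mol and the methyl member's by +1.8 kcal/mol; with its sign, as the methyl member's barrier less the formyl member's, the gap reads +7.3 kcal/mol and then +6.2 kcal/mol: a move of 1.1 kcal/mol. Over 436 counted pairs, made of 356 reactions of this class, a barrier's move has a median size of 2.2 kcal/mol, a gap's move one of 0.7 kcal/mol, and eight of ten gaps move by no more than 1.1 kcal/mol; among the 297 pairs with a called gap in the gas phase the order is the same in the conductor-like model of acetonitrile for 252, the other way round for none and too close to call for 45; the count takes in this pair too. Where a further pair of the class comes in, the gap in the gas phase stands for the gap in the conductor-like model of acetonitrile, give or take 1.1 kcal/mol in eight cases of ten; a single barrier is another matter: its median move, 2.2 kcal/mol, is at least twice the gap's, 0.7 kcal/mol; these numbers leave aside how near the continuum model comes to the truth. Worked on this pair: a move of 1.1 kcal/mol, within the allowance of 1.1 kcal/mol; and the order stands: the lower barrier is the formyl member's in the gas phase and in the conductor-like model of acetonitrile.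

How often such an estimate holds was counted on some computed cases of the class; for further cases it may hold less often.

A basis as small as def2-SVP describes oxidised sulfur poorly. With the geometries unchanged, a better level, ωB97M-V/def2-TZVP, gives gas-phase barriers of 20.6 kcal/mol for the formyl member and 27.3 kcal/mol for the methyl member.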